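Note to self on this ring closure. The forecaster could see the two structures, the list of bonds that change, the level and the medium; it could see no number of the calculation.

The reaction as drawn: `C/[N:1]=[C:2](C)/[C:6](N)=[C:7](/C)N>>C[N:1]1[C:2](C)=[C:6](N)[C@:7]1(C)N`.

Reading the left side along the chain: N1 carries a methyl group and is double-bonded to C2, C2 carries a methyl group and is single-bonded to C6, C6 carries an amino group and is double-bonded to C7, and C7 carries a methyl group and a second amino group. On the right side N1 is bonded to C7, and N1, C2, C6 and C7 make a four-membered ring. So the two ends of the chain meet: C7-N1 forms. C6-C7 drops to a single bond. C2-N1 drops to a single bond. C6-C2 rises to a double bond. Every atom of the chain stays in the molecule.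

The forecaster reasoned that this would be a four-electron electrocyclic closure, with the two ends twisting in a conrotatory sense. It expected the closure to be uphill. The open chain should keep its conjugation, and the small ring should pay for four tight angles and a double bond inside it. The forecaster judged that the two amino groups would make C7 a poor acceptor for the nitrogen lone pair, so that no push-pull help should lower the barrier. The forecaster concluded that an uphill closure should have a late transition state. It pictured a transition state that would resemble the ring. The forecaster guessed one figure for the barrier and one for the C7-N1 distance.

Now the calculation, item by item, in the order the questions came up. The convention for everything below: barriers are counted from the minimum at the reactant end of the path; unless something else is named they are given in electronic energy, in the gas phase, at ωB97M-V/def2-TZVP//B3LYP-D3(BJ)/def2-SVP. The shape of the profile comes ahead of any height: the path runs in one stage.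

How high is the climb? In the calculation, with the saddle point and the minima on both sides kept as optimised at B3LYP-D3(BJ)/def2-SVP, the barrier in electronic energy above the minimum at the reactant end of the path in the gas phase comes to 44.2 kcal/mol at B3LYP-D3(BJ)/def2-SVP, 45.3 kcal/mol at M06-2X/def2-TZVP and 43.5 kcal/mol at ωB97M-V/def2-TZVP. The blind forecast of 38.0 kcal/mol for the barrier in electronic energy above the minimum at the reactant end of the path at ωB97M-V/def2-TZVP//B3LYP-D3(BJ)/def2-SVP in the gas phase was 5.5 kcal/mol too low. The closure as a whole comes with a reaction energy of 16.6 kcal/mol in electronic energy between the minima at the two ends of the path at ωB97M-V/def2-TZVP//B3LYP-D3(BJ)/def2-SVP in the gas phase.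

Now the new bond: the optimised geometry has C7-N1 measuring 2.19 Å at the transition state. The forecast of 2.02 Å for C7-N1 was 0.17 Å too short. The finished ring has C7-N1 measuring 1.54 Å at the product end of the path.

How far has each bond come at the top of the climb? Now the bonding: bond orders are Wiberg bond orders in the IAO basis and charges are IAO charges, at B3LYP-D3(BJ)/def2-SVP. The new bond carries a bond order of 0.35 for C7-N1 at the transition state, and C7-N1 stands at 35% of its change in bond order. The other three bonds stand at a bond order of 1.10 for C6-C7, a bond order of 1.44 for C6-C2 and a bond order of 1.39 for C2-N1. The blind forecast that the transition state would be late does not hold: the saddle point is early.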